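`C/[CH:5]=[CH:7]/[CH:4]=[CH2:1].C=C[CH:2]=[O:6]>>C=C[C@@H:2]1[C@@H:5](C)[CH:7]=[CH:4][CH2:1][O:6]1`

`CO/[CH:5]=[CH:7]/[CH:4]=[CH2:1].C=C[CH:2]=[O:6]>>C=C[C@H:2]1[C@H:5](OC)[CH:7]=[CH:4][CH2:1][O:6]1`

As drawn, from left to right, either reaction is a hetero-Diels-Alder reaction of a diene with a heterodienophile.

The single change between the two structures is the group on C5: the methyl member carries a methyl group there, and the methoxy member carries a methoxy group, attached through its oxygen. The rest of the drawing is common to both. The diene is a chain of four carbons, C5, C7, C4 and C1, with double bonds at C5-C7 and C4-C1 and a single bond at C7-C4; C1 is a methylene end. The partner is acrolein, whose aldehyde carbon C2 is double-bonded to O6 and also carries a vinyl group, which stays as it is. Two new bonds form: C5-C2 and C1-O6. No bond breaks outright. C5-C7, C4-C1 and C2-O6 each drop to a single bond, and C7-C4 rises to a double bond. The changed group therefore stands directly on a reacting atom, one that takes on a new bond. Each product is a six-membered ring of O6, C1, C4, C7, C5 and C2, with its ring double bond at C7-C4, the vinyl group on C2, and the methyl or methoxy group on C5.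

One set of geometries, from B3LYP-D3(BJ)/def2-SVP, serves both kinds of energy, and the harmonic frequencies come from there too; no lower barrier is named where the two lie within 1.0 kcal/mol; for either member a barrier is the height above the separated molecules; the numbers compared are barriers at B3LYP-D3(BJ)/def2-SVP in the gas phase; the zero-point-corrected energy is the electronic energy plus the zero-point energy of the harmonic vibrations. The members are compared by their exo transition states, and the endo ones are left out.

The methyl member comes to a barrier of 22.8 kcal/mol in electronic energy, the methoxy member to one of 25.7 kcal/mol, a gap of 2.9 kcal/mol with the methyl member as the lower.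

In the zero-point-corrected energy the barrier is 24.9 kcal/mol for the methyl member and 27.4 kcal/mol for the methoxy member; the methyl member's is the lower by 2.5 kcal/mol.

Going from electronic energy to the zero-point-corrected energy, the barrier of the methyl member moves by +2.1 kcal/mol, that of the methoxy member by +1.7 kcal/mol; taken as the methoxy member's barrier less the methyl member's, the gap is +2.9 kcal/mol in electronic energy and +2.5 kcal/mol in the zero-point-corrected energy, a move of 0.4 kcal/mol.

Taking the counted pairs of the class together, 509 pairs of 516 reactions, by size, the median move is 2.1 kcal/mol for a barrier and 0.2 kcal/mol for a gap, and eight gaps of ten move by 0.4 kcal/mol or less; the order that is called in electronic energy, in 357 pairs, stands in the zero-point-corrected energy in 344, is turned round in none and is too close to call in 13; this pair is one of those counted.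

For a further pair of this class, carry the gap over from electronic energy to the zero-point-corrected energy unchanged and allow 0.4 kcal/mol, which covers eight cases of ten; a barrier by itself moves by 2.1 kcal/mol in the median, at least twice as far as a gap (0.2 kcal/mol); these numbers are on the change of the kind of energy alone, not on how true the harmonic treatment is.

Here the gap moves by 0.4 kcal/mol and so lies within the 0.4 kcal/mol that eight of ten keep; the pair's order holds: the methyl member has the lower barrier in electronic energy and in the zero-point-corrected energy.

How often such an estimate holds was counted on some computed cases of the class; for further cases it may hold less often.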